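`O=[S:5]1(=O)[CH2:9][CH:6]=[CH:2][C@@H:7]1c1ccco1`

Start with the drawing. Each reactant is a five-membered ring. S5 carries two oxygens and is bonded to C7 and C9. C9 is a plain methylene. C6 and C2 share the ring's double bond. C7 carries the one group that varies. In the first member that group is 2-furyl: `O=S1(=O)CC=C[C@@H]1c1ccco1`. In the second it is 3-fluorophenyl: `O=S1(=O)CC=C[C@@H]1c1cccc(F)c1`. So the change sits directly on an atom that loses a bond.

The bonds next. I write the step out: `O=[S:5]1(=O)[CH2:9][CH:6]=[CH:2][C@@H:7]1c1ccco1>>O=[S:5]=O.c1coc(/[CH:7]=[CH:2]\[CH:6]=[CH2:9])c1`. C9-S5 breaks. C7-S5 breaks. S5 leaves with its two oxygens. C2-C7 rises to a double bond, C9-C6 rises to a double bond, and C6-C2 drops to a single bond. The same labels serve for the 3-fluorophenyl member. My question is what the group on C7 does to this step.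

The forecaster reasoned that a group on C7 able to carry developing electron density or radical character would bring the barrier down. It argued that the 2-furyl ring should donate pi density strongly into the forming diene. The meta fluorine of the other ring was thought to pull mainly by induction. The forecaster expected the 2-furyl member to have the lower barrier. The forecaster expected the two members to lie close together, because both rings should offer conjugation at C7.

Now the energies. Energies are given in electronic energy at ωB97M-V/def2-TZVP//B3LYP-D3(BJ)/def2-SVP in the gas phase, unless something else is named, and a barrier is counted from the reactant at its lowest located minimum. The blind forecast that the 2-furyl member would have the lower barrier holds: the barrier in electronic energy above the reactant at its lowest located minimum at ωB97M-V/def2-TZVP//B3LYP-D3(BJ)/def2-SVP in the gas phase for the 3-fluorophenyl member, 34.7 kcal/mol, is higher than that for the 2-furyl member, 33.1 kcal/mol. On the size of the gap, the blind forecast of 1.5 kcal/mol for the gap by which the 2-furyl member would lie below the other, both barriers taken in electronic energy above the reactant at its lowest located minimum at ωB97M-V/def2-TZVP//B3LYP-D3(BJ)/def2-SVP in the gas phase, came out 0.1 kcal/mol too small, which counts as a hit. With the group on C7 swapped, the barrier in electronic energy above the reactant at its lowest located minimum at ωB97M-V/def2-TZVP//B3LYP-D3(BJ)/def2-SVP in the gas phase of the 2-furyl member lies 1.6 kcal/mol below that of the 3-fluorophenyl member.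

I note that and move to the transition states. Charges are IAO charges and bond orders are Wiberg bond orders in the IAO basis, at B3LYP-D3(BJ)/def2-SVP. I ask about C7-S5 and C9-S5, the two bonds on S5, then the charges on C7, C9 and S5, then how evenly the two bonds go. The two members are about the same in the mean share of their change in bond order that the two breaking bonds have made, the charge on C9, the charge on C7, the charge on S5 and the synchronicity, all at the transition state. Where does each saddle point sit on the path? The transition state is central in both members.

I still need the end of the step, with sulfur dioxide and the diene apart. The reaction energy in electronic energy between the separate, relaxed molecules of the two sides at ωB97M-V/def2-TZVP//B3LYP-D3(BJ)/def2-SVP in the gas phase for the 2-furyl member, 12.8 kcal/mol, is lower than that for the 3-fluorophenyl member, 15.9 kcal/mol.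

One check remains. How far does the effect hang on the level? The barrier in electronic energy above the reactant at its lowest located minimum at B3LYP-D3(BJ)/def2-SVP in the gas phase for the 3-fluorophenyl member, 19.2 kcal/mol, is higher than that for the 2-furyl member, 17.0 kcal/mol.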